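`C[c:7]1o[cH:1][c:3](N)[c:6]1N`

Here is a case with a methyl group on C7, one hydrogen on C1 and an amino group on each of C3 and C6, and you can read all of that straight off the drawing: `C[c:7]1o[cH:1][c:3](N)[c:6]1N>>C[C@@:7]12O[C@@H:1]1[C:3](N)=[C:6]2N`. The bonds that change in this step: a carbon-carbon bond forms, an aromatic carbon-carbon bond becomes a double bond, two aromatic carbon-carbon bonds become single bonds and two aromatic carbon-oxygen bonds become single bonds; the members of its class, steps that start from one molecule, drawn from a public data set and recomputed here, share this pattern. The class takes in which changing bonds share an atom and leaves out all else in a structure; in size the members go up to 10 non-hydrogen atoms.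

What is the starting molecule? It is a furan, a five-membered ring of four carbons and one oxygen. How are its atoms linked? C7 and C1 both bond to the ring oxygen, C7 bonds to C6, C1 bonds to C3, and C6 bonds to C3. As drawn, C7-C6 and C3-C1 are the two double bonds of the ring, and C6-C3 is the single bond between them. What changes? A new bond forms between C7 and C1. C7-C6 drops to a single bond, C3-C1 drops to a single bond, and C6-C3 rises to a double bond.

What do you get? The product holds a three-membered ring with one oxygen and a four-membered ring of carbons, and the two rings share one bond. That shared bond is C7-C1. C7 and C1 now each bear four single bonds, and the two amino groups stand on the ends of the new double bond, C6-C3.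

Measured from the minimum at the reactant end of the path, the two barriers share one level, B3LYP-D3(BJ)/def2-SVP in the gas phase, which also gave geometries and harmonic frequencies; in this class one molecule passes through the saddle point. The zero-point energy is the vibrational energy left at absolute zero; the saddle point's share less the starting point's is added to the electronic barrier. This step's barrier goes from 92.5 kcal/mol in electronic energy to 89.6 kcal/mol with zero-point energy: by -2.9 kcal/mol. 57 of this class's steps give a median correction of -2.8 kcal/mol; their middle four fifths span -3.2 kcal/mol to -2.1 kcal/mol; the step told here lies inside that range. The rule to carry over: electronic barrier less 2.8 kcal/mol gives the barrier with zero-point energy, within 0.7 kcal/mol for at least four in five counted steps. Tried on this step: 92.5 kcal/mol with 2.8 kcal/mol taken off comes to 89.7 kcal/mol; the calculation gives 89.6 kcal/mol: 0.1 kcal/mol off, inside the margin.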